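Start with what sits on the reacting atoms in `CC(C)[C:2]([N:7]=[CH2:8])=[CH2:5].N[CH:9]=O>>CC(C)/[C:2](=[N:7]/[CH2:8][C:9](N)=O)[CH3:5]`. On C2 you find an isopropyl group, and C2 is joined to the methylene carbon C5 by a double bond and to N7 by a single bond. N7 carries the methylene carbon C8 through a double bond. In the second partner, C9 bears an amino group, a doubly bonded oxygen and the hydrogen H9.

What has to change? Two bonds form and one breaks: C5-H9 forms, C8-C9 forms, and C9-H9 breaks. Along with these, C8-N7 drops to a single bond, C5-C2 drops to a single bond, and C2-N7 rises to a double bond. Now count the reacting atoms C5, C2, N7, C8, C9 and H9: at the transition state they form a ring of six atoms.

What would you expect from these structures alone? The forecaster reasoned that the formyl hydrogen would be neither acidic nor readily released as hydride. It assumed that the first partner would have only weakly polarised ends. It concluded that little charge assistance should be available, and that the barrier should be high. The forecaster pictured the electrons moving around the ring in one sweep. It expected a single concerted stage with no intermediate plateau. It judged that the transition state would be central, neither product-like nor reactant-like. The hydrogen shift was thought to run ahead of carbon-carbon bonding. The forecaster argued that the bond between the heavy atoms would be the harder one to close. It expected C9-H9 to change before C5-H9.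

Keep those expectations in mind, and walk the path with me from the reactant end. Two conventions come first, so that you can read the numbers. Barriers are counted from the complex of the two partners; unless something else is named they are given in electronic energy, in the gas phase, at B3LYP-D3(BJ)/def2-SVP. The charges are IAO charges and the bond orders are of Wiberg's kind, in the IAO basis.

Where should your eye go? To the two bonds at H9 and to the gap between C8 and C9. In the calculation, at 26% of the stretch of the path in which the bonds change the electronic energy at B3LYP-D3(BJ)/def2-SVP in the gas phase is 31.1 kcal/mol above the complex of the two partners, with C5-H9 at 1.71 Å (bond order 0.12), C8-C9 at 2.34 Å (0.10), C9-H9 at 1.13 Å (0.77).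

Now go on to the summit of the path. How high is it? The climb comes out as a barrier of 40.0 kcal/mol in electronic energy above the complex of the two partners at B3LYP-D3(BJ)/def2-SVP in the gas phase. Right beside it stands a barrier of 44.9 kcal/mol in electronic energy above the complex of the two partners at ωB97M-V/def2-TZVP//B3LYP-D3(BJ)/def2-SVP in the gas phase. As for that height, the blind forecast of 36.0 kcal/mol for the barrier in electronic energy above the complex of the two partners at B3LYP-D3(BJ)/def2-SVP in the gas phase was 4.0 kcal/mol too low.

Where does the transition state lie? The transition state lies at 45% of the stretch of the path in which the bonds change. The blind forecast that the transition state would be central holds: judged by how far the bond changes have come, the transition state is central.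

And do the bonds change together or one after the other? Take the two bonds at H9. C9-H9 is half changed at 46% of the stretch of the path in which the bonds change, and C5-H9 is half changed at 46% of that stretch. C9-H9 and C5-H9 are about equally far along at the transition state. On their sequence, the blind forecast that C9-H9 would change before C5-H9 along the path stays open: the calculation does not settle it.

Does the path stop anywhere on the way, at some intermediate? The forecast that the path would run in one stage holds: the path runs in one stage.

Move on past the summit. Look again at the two bonds at H9 and at the gap between C8 and C9. At 49% of the stretch of the path in which the bonds change the electronic energy at B3LYP-D3(BJ)/def2-SVP in the gas phase is 38.0 kcal/mol above the complex of the two partners, with C5-H9 at 1.29 Å (bond order 0.58), C8-C9 at 2.18 Å (0.41), C9-H9 at 1.48 Å (0.32).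

At 49% of that stretch the path is not yet at its end: the energy there lies 63.9 kcal/mol above the minimum at the product end of the path. The whole step comes with a reaction energy of -25.9 kcal/mol in electronic energy between the minima at the two ends of the path at B3LYP-D3(BJ)/def2-SVP in the gas phase.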